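One step, as drawn: `O=[N+]([O-])c1ccc([C:6]([CH2:7][O:4][CH:5]=[CH2:8])=[CH2:1])cc1>>O=[N+]([O-])c1ccc([C:6](=[CH2:7])[CH2:1][CH2:8][CH:5]=[O:4])cc1`. The forecaster thought at once of a cyclic array made of the six atoms O4, C7, C6, C1, C8 and C5.

The step drawn here, read from left to right, is a Claisen-type [3,3]-sigmatropic rearrangement of an allyl vinyl or allyl aryl ether, sulfide or amine.

Which bonds change? The drawing answers that much. C8-C1 forms and O4-C7 breaks. C5-O4 rises to a double bond and C7-C6 rises to a double bond, while C8-C5 drops to a single bond and C6-C1 drops to a single bond. C6 carries a phenyl ring with a nitro group on it.

What should that aryl group do to the barrier? The forecaster reasoned that the ring would be conjugated with the methylene at C1 in the reactant and with the new double bond to C7 in the product. It concluded that conjugation would be preserved through the step. The forecaster judged the ring to be mostly a spectator. It thought the electron-poor ring should slightly stabilise a somewhat polar transition state. The forecaster expected a barrier a little below that of an unsubstituted allyl vinyl ether.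

What should the transition state look like? The forecaster reasoned that the new carbon-oxygen double bond would pay for the process. It pictured a loose transition state, roughly central along the path. The forecaster guessed a distance for each of the two partial bonds, the carbon-carbon one and the carbon-oxygen one.

Does the path pause anywhere on the way over? The path has a single stage. The saddle point has a single imaginary frequency of 490i cm-1. Its six reacting atoms form a ring in the chair shape.

How high is the climb? The setting, unless another is named: electronic energy, ωB97M-V/def2-TZVP//B3LYP-D3(BJ)/def2-SVP, the gas phase, with a barrier measured from the minimum at the reactant end of the path. The calculation arrives at a barrier of 28.9 kcal/mol at ωB97M-V/def2-TZVP//B3LYP-D3(BJ)/def2-SVP in the gas phase, in electronic energy, above the minimum at the reactant end of the path. The blind forecast of 26.0 kcal/mol for the barrier in electronic energy above the minimum at the reactant end of the path at ωB97M-V/def2-TZVP//B3LYP-D3(BJ)/def2-SVP in the gas phase turned out 2.9 kcal/mol too low.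

And what separates the two ends of the path? Here the calculation places a reaction energy of -18.5 kcal/mol at ωB97M-V/def2-TZVP//B3LYP-D3(BJ)/def2-SVP in the gas phase, in electronic energy, between the minima at the two ends of the path.

Next comes the bond that forms. The path ends with C8-C1 at 1.54 Å at the product end of the path, and the saddle point has C8-C1 at 2.30 Å at the transition state. The forecast of 2.25 Å for C8-C1 turned out 0.05 Å too short, which counts as a hit.

What of the bond that breaks? The optimised structures take it from O4-C7 at 1.42 Å at the reactant end of the path to O4-C7 at 1.88 Å at the transition state. The forecast of 2.02 Å for O4-C7 turned out 0.14 Å too long, which counts as a hit.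

That leaves the question of where on the path the saddle point stands. Bond orders are Wiberg bond orders in the IAO basis and charges are IAO charges, at B3LYP-D3(BJ)/def2-SVP. The two bonds that form and break carry a C8-C1 bond order of 0.34 at the transition state and an O4-C7 bond order of 0.47. Of the remaining ring bonds, two carry a C5-O4 bond order of 1.37 and a C7-C6 bond order of 1.33. Beside them stand a C8-C5 bond order of 1.52 and a C6-C1 bond order of 1.48. Counted as progress, C8-C1 has covered 34% of the way to its product bond order, and O4-C7 has covered 50% of the way to its product bond order. On average the two forming and breaking bonds stand at 42% of their change in bond order. The blind forecast that the transition state would be central holds: the transition state is central.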